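What is the barrier of this step, and how does its number depend on the kind of energy and on the point from which it is counted? The reaction as drawn is `CC(=O)N(C)c1cccc(-[c:9]2[n:7][s:8][c:6](=O)[o:1]2)c1>>CC(=O)N(C)c1cccc([C:9]#[N+:7][S-:8])c1.O=[C:6]=[O:1]`. The five-membered ring holds O1, C6, S8, N7 and C9. C9 carries a benzene ring, and the meta position of that ring bears an amide group with a methyl group on its nitrogen. C6 carries the carbonyl oxygen outside the ring and stands between O1 and S8. Two bonds break, C9-O1 and S8-C6, and these are the two bonds that tie C6 and O1 to the remaining ring atoms. C6-O1 rises to a double bond in the departing molecule, and C9 and N7 are drawn with a triple bond on the product side. As drawn, from left to right, this step is a loss of carbon dioxide from a 1,3,4-oxathiazol-2-one to a nitrile sulfide.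

How high does the saddle point lie, how does that figure change from one kind of energy to the next, and where does the count begin? What follows is electronic energy at ωB97M-V/def2-TZVP on geometries from B3LYP-D3(BJ)/def2-SVP in the gas phase wherever nothing else is named, with each barrier counted from the reactant at its lowest located minimum.

The bare electronic energy comes first, and the calculation gives a 41.3 kcal/mol barrier in electronic energy above the reactant at its lowest located minimum at ωB97M-V/def2-TZVP//B3LYP-D3(BJ)/def2-SVP in the gas phase. Zero-point energy is the vibrational energy that a molecule keeps even in its lowest vibrational state. With that term included, the step has a 39.3 kcal/mol barrier in electronic energy with zero-point energy above the reactant at its lowest located minimum at ωB97M-V/def2-TZVP//B3LYP-D3(BJ)/def2-SVP in the gas phase. Going from electronic energy to electronic energy with zero-point energy at B3LYP-D3(BJ)/def2-SVP in the gas phase lowers the barrier, counted from the reactant at its lowest located minimum, by 2.0 kcal/mol.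

Thermal terms come next, and the enthalpy gives a 39.7 kcal/mol barrier in enthalpy above the reactant at its lowest located minimum at ωB97M-V/def2-TZVP//B3LYP-D3(BJ)/def2-SVP in the gas phase. Going from electronic energy to enthalpy at B3LYP-D3(BJ)/def2-SVP in the gas phase lowers the barrier, counted from the reactant at its lowest located minimum, by 1.6 kcal/mol.

With harmonic modes, the step has a 39.0 kcal/mol barrier in free energy (harmonic, 1 atm) above the reactant at its lowest located minimum at ωB97M-V/def2-TZVP//B3LYP-D3(BJ)/def2-SVP in the gas phase. Going from electronic energy to free energy (harmonic, 1 atm) at B3LYP-D3(BJ)/def2-SVP in the gas phase lowers the barrier, counted from the reactant at its lowest located minimum, by 2.3 kcal/mol. Treating the low modes after Grimme gives a 39.0 kcal/mol barrier in free energy (low modes after Grimme, 1 atm) above the reactant at its lowest located minimum at ωB97M-V/def2-TZVP//B3LYP-D3(BJ)/def2-SVP in the gas phase. The change of standard state comes next, and the harmonic treatment gives a 39.0 kcal/mol barrier in free energy (harmonic, 1 M) above the reactant at its lowest located minimum at ωB97M-V/def2-TZVP//B3LYP-D3(BJ)/def2-SVP in the gas phase. With the low modes after Grimme, the same standard state gives a 39.0 kcal/mol barrier in free energy (low modes after Grimme, 1 M) above the reactant at its lowest located minimum at ωB97M-V/def2-TZVP//B3LYP-D3(BJ)/def2-SVP in the gas phase.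

From where is the barrier counted? One molecule goes in, so the zero lies on the reactant itself. The minimum at the reactant end of the path is a starting point of its own, and from it the calculation finds a 41.3 kcal/mol barrier in electronic energy above the minimum at the reactant end of the path at ωB97M-V/def2-TZVP//B3LYP-D3(BJ)/def2-SVP in the gas phase.

Where does the step lead? The step shows a reaction energy of 7.9 kcal/mol in electronic energy between the minima at the two ends of the path at B3LYP-D3(BJ)/def2-SVP in the gas phase. The step has a reaction energy of 17.4 kcal/mol in electronic energy between the minima at the two ends of the path at ωB97M-V/def2-TZVP//B3LYP-D3(BJ)/def2-SVP in the gas phase.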